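`COC[N:2]=[N+:1]=[N-:9].COC[C:6](C)=[CH2:8]`

Five atoms make up the ring in which the bonds change: N2, N1 and N9 of the azide, and C6 and C8 of the alkene. The three nitrogens form an open chain, the two carbons form a double bond, and the ring closes across two gaps, N2 to C6 and N9 to C8. The reaction as drawn is `COC[N:2]=[N+:1]=[N-:9].COC[C:6](C)=[CH2:8]>>COC[N:2]1[N:1]=[N:9][CH2:8][C@@:6]1(C)COC`.

The step drawn here, read from left to right, is a 1,3-dipolar cycloaddition of an azide to an alkene.

The azide `COC[N:2]=[N+:1]=[N-:9]` is a chain of three nitrogens. N2 carries the methoxymethyl group and is joined by a double bond to N1, which bears a formal positive charge. N1 is joined by a double bond to N9, the terminal nitrogen, which bears a formal negative charge. In the alkene `COC[C:6](C)=[CH2:8]`, C6 carries a methyl group and a methoxymethyl group, and C8 is a methylene end with two hydrogens.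

In the ring of `COC[N:2]1[N:1]=[N:9][CH2:8][C@@:6]1(C)COC`, N2 is bonded to C6 and N9 to C8, and C6 and C8 stay bonded to each other. Two bonds form, N2-C6 and N9-C8. C6-C8 drops to a single bond, and N2-N1 drops to a single bond as well. The formal charges on N1 and N9 are gone. C6 is now bonded to N2, C8, the methyl group and the methoxymethyl group.

Two conventions come in for following these atoms along the path. Unless something else is named, an energy here is an electronic energy at B3LYP-D3(BJ)/def2-SVP in the gas phase and a barrier is counted from the complex of the two partners. The bond orders are of Wiberg's kind, in the IAO basis.

How far apart do N2 and C6 stand, and N9 and C8, at the opening of the stretch in which the bonds change? 2% into the stretch of the path in which the bonds change, the electronic energy at B3LYP-D3(BJ)/def2-SVP in the gas phase stands at 10.9 kcal/mol above the complex of the two partners; N2-C6 is 2.50 Å long (bond order 0.05), N9-C8 is 2.64 Å long (0.05).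

Where does the transition state lie? The transition state is reached at 46% of the stretch of the path in which the bonds change.

How high does it stand? The calculation gives a 19.4 kcal/mol barrier at B3LYP-D3(BJ)/def2-SVP in the gas phase, in electronic energy, above the complex of the two partners. Beside it stands a 24.9 kcal/mol barrier at ωB97M-V/def2-TZVP//B3LYP-D3(BJ)/def2-SVP in the gas phase, in electronic energy, above the complex of the two partners.

How far have the bond changes come at that point? Judged by how far the bond changes have come at the transition state, 35% on average (under 40% early, over 60% late), the transition state is early; the per cent of the stretch says where it lies on the way, which is another measure. Along the path the bonds change in one stage.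

The four atoms N2, C6, N9 and C8 come up once more near the close of the stretch. How long are N2-C6 and N9-C8 there? 98% into the stretch of the path in which the bonds change, the electronic energy at B3LYP-D3(BJ)/def2-SVP in the gas phase stands at 8.9 kcal/mol below the complex of the two partners; N2-C6 is 1.65 Å long (bond order 0.85), N9-C8 is 1.51 Å long (0.97).

The point at 98% of that stretch is not the path's end: its energy stands 11.0 kcal/mol above the minimum at the product end of the path. For the step the calculation finds a -19.9 kcal/mol reaction energy at B3LYP-D3(BJ)/def2-SVP in the gas phase, in electronic energy, between the minima at the two ends of the path.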